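How high is the barrier for the addition of `O=[C:7]=[O:6]` to `[CH2:4]=[C:2](C)C(C)=O`, which gives `CC(=O)C1(C)CC(=O)O1`, and how far does that number differ from level to level?

Two bonds have to be made, C4-C7 and C2-O6. The methylene carbon C4 attaches to C7, the carbon of carbon dioxide, and O6, one of the two oxygens on C7, attaches to C2, the carbon that carries the methyl and the acetyl group. Nothing has to break outright: C2-C4 drops to a single bond, and C7-O6 drops to a single bond. The second oxygen stays doubly bonded to C7. In the drawn product, C2, O6, C7 and C4 make a four-membered ring, with the methyl and acetyl groups on C2.

At the saddle point the reacting atoms form a ring of four atoms. That saddle point and the minima on both sides were optimised at B3LYP-D3(BJ)/def2-SVP in the gas phase, and every other level is a single point on those geometries. Two questions are open. How high does the saddle point stand above the separated molecules at each level? And by how much does each single point differ from the geometry's own level?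

Barriers are counted from the separated molecules; unless something else is named they are given in electronic energy, in the gas phase, at B3LYP-D3(BJ)/def2-SVP. The reference for this step is a barrier in electronic energy above the separated molecules at B3LYP-D3(BJ)/def2-SVP in the gas phase that comes to 46.4 kcal/mol.

The single points come in this order: the level that keeps the basis set of the geometry, then the two levels that share another basis set. The calculation starts this series with a barrier in electronic energy above the separated molecules at B3LYP/def2-SVP//B3LYP-D3(BJ)/def2-SVP in the gas phase that comes to 51.2 kcal/mol. Next comes a barrier in electronic energy above the separated molecules at M06-2X/def2-TZVP//B3LYP-D3(BJ)/def2-SVP in the gas phase that comes to 53.9 kcal/mol. The series closes with a barrier in electronic energy above the separated molecules at ωB97M-V/def2-TZVP//B3LYP-D3(BJ)/def2-SVP in the gas phase that comes to 51.1 kcal/mol.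

That leaves the second question, taken in the same order. For the first single point, going from B3LYP-D3(BJ)/def2-SVP to B3LYP/def2-SVP//B3LYP-D3(BJ)/def2-SVP, in electronic energy in the gas phase, raises the barrier, counted from the separated molecules, by 4.8 kcal/mol. For the second, going from B3LYP-D3(BJ)/def2-SVP to M06-2X/def2-TZVP//B3LYP-D3(BJ)/def2-SVP, in electronic energy in the gas phase, raises the barrier, counted from the separated molecules, by 7.5 kcal/mol. For the third, going from B3LYP-D3(BJ)/def2-SVP to ωB97M-V/def2-TZVP//B3LYP-D3(BJ)/def2-SVP, in electronic energy in the gas phase, raises the barrier, counted from the separated molecules, by 4.7 kcal/mol.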